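`CN(C)[N:6](C)[O:9][CH3:4]`

Reading the groups off the drawing: N6 carries a methyl group, a dimethylamino group and O9, and O9 carries the methyl carbon C4: `CN(C)[N:6](C)[O:9][CH3:4]>>CN(C)[N+:6](C)([O-:9])[CH3:4]`.

What changes in this step is this: a carbon-nitrogen bond forms and a carbon-oxygen bond breaks; the class of this step holds steps that start from one molecule, taken from two public data sets and computed anew, that share one pattern of such changes with it. The sorting looks at the changing bonds and at which of them share an atom, at nothing beyond in the molecule; the members hold up to 10 non-hydrogen atoms.

The reactant is one neutral molecule, a hydrazine with three methyl groups on its two nitrogens and a methoxy group on N6. N6 is a neutral nitrogen with three single bonds, one each to O9, to its methyl group and to the neighbouring nitrogen, which carries the other two methyl groups. O9 has two single bonds, one to N6 and one to C4. C4 is a methyl carbon with three hydrogens, and O9 is its one neighbour among the heavy atoms. O9 links C4 to N6, which puts C4 two bonds away from N6 in the reactant. In the step, C4-O9 breaks and C4-N6 forms. At the saddle point, C4, N6 and O9 form a ring of three atoms. The product, again neutral overall, has C4-N6 as its new bond: N6 now bears four single bonds and a formal positive charge, and O9 bears one single bond, to N6, and a formal negative charge.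

In this class one molecule passes through the saddle point; its barriers here are measured from the minimum at the reactant end of the path, at B3LYP-D3(BJ)/def2-SVP, gas phase, on that level's own geometries and harmonic frequencies. A barrier with zero-point energy is the electronic barrier plus the change in the energy that vibrations retain at absolute zero. A correction of -1.5 kcal/mol leads from this step's barrier of 76.6 kcal/mol in electronic energy to 75.1 kcal/mol with zero-point energy. 111 of this class's steps give a median correction of -1.9 kcal/mol; their middle four fifths span -2.2 kcal/mol to -1.4 kcal/mol; the step told here lies inside that range. A margin of 0.5 kcal/mol around the electronic barrier less 1.9 kcal/mol took in at least four in five of these steps: keep it for a further step. Here: 76.6 kcal/mol less 1.9 kcal/mol leaves 74.7 kcal/mol, against 75.1 kcal/mol computed: 0.4 kcal/mol apart, inside the margin.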